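`CC[C:8]#[N+:9][CH-:1][C:7]1=[C:4]([CH3:6])CCCC1>>CC/[CH:8]=[N:9]/[CH:1]=[C:7]1/CCCC[C:4]1=[CH2:6]`

`C1CC[C:7]([CH-:1][N+:9]#[C:8]C2CC2)=[C:4]([CH3:6])C1>>C1CC/[C:7](=[CH:1]/[N:9]=[CH:8]/C2CC2)[C:4](=[CH2:6])C1`

The pair shown is made of two reactions of a single class: each time, from left to right as drawn, a [1,6] shift of hydrogen from a methyl group, cis to the dipole on the far carbon of the vinyl group, to the nitrile carbon of a C-vinyl nitrile ylide, giving a 2-azatriene.

One change separates the two structures: the group on C8, an ethyl group in the ethyl member and a cyclopropyl ring in the cyclopropyl member. Now the left-hand side, which reads alike for both members apart from that group. It has a six-membered carbon ring holding one double bond. C4 and C7 are the two ring carbons of that double bond. C4 carries the methyl carbon C6, with H6 on it. C7 carries C1, which bears the formal negative charge. C1 is bonded to N9, which bears the formal positive charge, and a triple bond joins that nitrogen to C8. The right-hand side carries no formal charges. The H6-C8 bond is new there and the H6-C6 bond is gone. C6-C4 rises to a double bond, which makes C6 a methylene end. C7-C1 rises to a double bond as well, and C4-C7 drops to a single bond. The triple bond between carbon and nitrogen is a double bond on this side. On both sides of each reaction, the changed group is bonded directly to C8, and C8 is one of the atoms whose bonds change: the group sits on such an atom.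

For both members the reaction energy is taken between the reactant and the product, each at its lowest located minimum, right-hand side less left-hand side; the four numbers rest on the structures optimised at B3LYP-D3(BJ)/def2-SVP, on which the harmonic frequencies are computed at the same level; the four reaction energies are computed at B3LYP-D3(BJ)/def2-SVP for the gas phase; lower means further towards the negative; at 1.0 kcal/mol or less apart, two reaction energies are too close to call; free energy is meant at 298.15 K, with each molecule as an ideal gas at 1 atm.

Taken in electronic energy, the reaction energy is -20.6 kcal/mol in the ethyl member's case and -18.8 kcal/mol in the cyclopropyl member's, so that the ethyl member lies 1.8 kcal/mol lower.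

The ethyl member has a reaction energy of -18.6 kcal/mol in free energy, the cyclopropyl member one of -17.4 kcal/mol, so that the ethyl member lies 1.2 kcal/mol lower.

The cyclopropyl member's reaction energy less the ethyl member's equals the energy of an exchange on paper, in which the cyclopropyl member's reaction runs forwards and the ethyl member's backwards.

The shifts from electronic energy to free energy are +2.0 kcal/mol (the ethyl member) and +1.4 kcal/mol (the cyclopropyl member); with its sign, the difference is +1.8 kcal/mol before and +1.2 kcal/mol after the change, 0.6 kcal/mol apart.

The count for this class covers 123 pairs built from 113 reactions: 0.5 kcal/mol is the median size of a difference's change, 2.1 kcal/mol that of a reaction energy's shift; in eight pairs out of ten the change is 1.0 kcal/mol or less; 88 pairs can be ranked in electronic energy, and in free energy the ranking is unchanged in 78, reversed in none and lost, as too close, in 10; this pair was itself counted for the class.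

In the case of one more pair from this class, the difference in free energy can be put equal to the one in electronic energy, a rule that is off by 1.0 kcal/mol or less eight times out of ten; the lower member stays the lower in 78 of 88 pairs that can be ranked; one reaction energy alone shifts by 2.1 kcal/mol in the median, at least double the 0.5 kcal/mol of a difference; the accuracy of the harmonic treatment is not what these counts test.

This pair: a change of 0.6 kcal/mol in the difference, within the 1.0 kcal/mol that covers eight pairs in ten; and the ethyl member keeps the lower reaction energy from electronic energy to free energy.

How often such an estimate holds was counted on some computed cases of the class; for further cases it may hold less often.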